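`C1CC([C:4]2=[CH:6][CH2:8][CH2:3]2)C1`

A cyclobutyl group on C4 is the one substituent at the reacting atoms of the step `C1CC([C:4]2=[CH:6][CH2:8][CH2:3]2)C1>>C1CC([C:4]([CH:6]=[CH2:8])=[CH2:3])C1`. The ring carbon of that group, next to C4, bears one hydrogen and two further ring carbons. C6, the other alkene carbon of the reactant, bears one hydrogen, and C3 and C8 are methylene carbons with two hydrogens each. As drawn, from left to right, this step is an electrocyclic ring opening of a cyclobutene. The reactant `[CH:6]1=[C:4](C2CCC2)[CH2:3][CH2:8]1` holds two four-membered rings joined by a single bond, the cyclobutene and the saturated cyclobutyl ring. Round the cyclobutene the atoms run C4, C6, C8, C3 and back to C4, with the double bond between C4 and C6 and single bonds everywhere else in the ring. C4 carries three carbon neighbours and no hydrogen: C3, C6 and the ring carbon of the cyclobutyl group. Every atom in the step is carbon or hydrogen, and neither species bears a formal charge. The one bond that breaks is C3-C8, the ring bond joining the two methylene carbons. Then C3-C4 rises to a double bond, C6-C8 rises to a double bond, and C4-C6 drops to a single bond. No pair of atoms that stands unbonded in the reactant becomes bonded in the product, so the step forms no new connection. The four carbons stay linked in the same sequence, now as an open chain running C3, C4, C6, C8. The product `[CH2:8]=[CH:6][C:4](=[CH2:3])C1CCC1` is a diene: C3 is a methylene end on C4, C8 is a methylene end on C6, and the two double bonds are joined by the single bond C4-C6. The reactant has two rings and one double bond, the product one ring and two double bonds, and both have eight carbons and twelve hydrogens. Each carbon keeps its hydrogens: C6 has one on both sides, and C3 and C8 have two each. The cyclobutyl group stays on C4 in both structures, its ring intact. Counted from the minimum at the reactant end of the path, the energies are electronic, at B3LYP-D3(BJ)/def2-SVP in the gas phase; how far a bond has come is measured by the share made of its change in Wiberg bond order from end to end of the path. The barrier comes to 36.4 kcal/mol, the reaction energy to -6.3 kcal/mol. The saddle point has C3-C8 at 2.15 Å (bond order 0.63). At the saddle point the breaking bond has come 41% of its way; its class, 210 steps computed alike, has a median of 45%, with eight of ten from 41% to 49%: this step lies at the lower edge of that span, within a point of its end. Cut in two at their median reaction energy, -9.5 kcal/mol, these steps part so: the more downhill half has its saddle points at a median of 46%, the other half at 43%: 3 points apart, the more downhill half the further along, but step by step no tie bears it out (a correlation of +0.08 between reaction energy and progress): in this class the two halves do not part clearly; this step is of the less downhill half. Three classes, computed alike and ordered by their median reaction energies, each with that median and, behind it, the median of how far the bonds have come at its saddle points: a 1,3-dipolar cycloaddition of a nitrile sulfide to an alkene, 410 steps: -33.6 kcal/mol, 27%; a 1,3-dipolar cycloaddition of an azide to an alkene, 434 steps: -21.0 kcal/mol, 35%; this step's class, 210 steps: -9.5 kcal/mol, 45%. A next step of this step's class has 4 points to allow for around the class's median: eight of ten or more of its steps keep within that. At the more reliable ωB97M-V/def2-TZVP the median reaction energy for the 1,3-dipolar cycloaddition of a nitrile sulfide to an alkene would be about -44 kcal/mol in place of -33.6 kcal/mol.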